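`[CoH:1]<-1(<-[CH2:3]=[CH:4]1[C@H](C1C(CC2(OC=1O)CCCC2)=O)c1ccccc1)(<-[C-]#[O+])(<-[C-]#[O+])<-[P:5](c1ccccc1)(C)C`

A: On both sides of the step the cobalt keeps its phosphine and its carbonyl ligands, and the substituent on C4 stays whole: a carbon bearing a phenyl group and a pyranone ring with a hydroxyl group, a ketone and a spiro cyclopentane.

B: Here is the step: `[CoH:1]<-1(<-[CH2:3]=[CH:4]1[C@H](C1C(CC2(OC=1O)CCCC2)=O)c1ccccc1)(<-[C-]#[O+])(<-[C-]#[O+])<-[P:5](c1ccccc1)(C)C>>[Co:1](<-[P:5](c1ccccc1)(C)C)([CH2:3][CH2:4][C@H](C1=C(OC2(CC1=O)CCCC2)O)c1ccccc1)(<-[C-]#[O+])<-[C-]#[O+]`. At the start Co1 holds dimethylphenylphosphine and two carbon monoxide ligands. H1 also sits on Co1, and C3-C4 is the alkene held side-on, with C3 as its terminal carbon.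

A: The drawing shows an insertion of an alkene into a cobalt-hydrogen bond that gives the linear alkyl.

B: C4-H1 forms, and Co1-H1 and Co1-C4 pass into an agostic contact. In the final form as drawn, C3 is the alkyl carbon on Co1, and the former H1 belongs to C4.

A: The origin of geometries and energies is OrbMol v2 (a neural network potential); OrbMol v2 was fitted to ωB97M-V/def2-TZVPD, and a small network trained at that level on like steps corrected geometries and energies alike. Now look at the metal. The drawing leaves it out, but at the end H1 and C4 are still held by Co1, an agostic contact. At the start P5 stands opposite H1 on Co1, and at the end it stands beside H1.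

B: The forecaster was given the structures, the type of step, the method and a remark on the start, and no number. The forecaster judged that the alkene had to turn toward the line of Co1-H1, and that this turn belonged inside the barrier at some cost. It reasoned that back-donation from cobalt into the carbon monoxide ligands helped that turn only modestly. It considered the hydrogen transfer itself easy, with H1 moving under little reorganisation, and expected the donating phosphine to weaken Co1-H1 somewhat. It judged that the substituent on C4 hindered the turn only slightly and ended up away from the metal. The forecaster reasoned that the alkyl was short of electrons, but that a hydrogen on C4 could lean back toward cobalt and recover some stabilisation, which made the step roughly thermoneutral and slightly downhill. It expected an early to central saddle point, with H1 still near the metal and the new bond to C4 still long.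

A: And the energy of the step?

B: Values are gas-phase electronic energy, measured from the first minimum. The path crosses a saddle point 8.7 kcal/mol above the start. The barrier rests on one starting conformer. The step ends 2.8 kcal/mol above its start, leaving a return barrier of 5.9 kcal/mol.

A: Where does H1 stand along the way?

B: C4-H1 moves from 1.60 Å at the top of the barrier to 1.18 Å in the final form. Co1-H1 comes to 1.50 Å at the top of the barrier, against 1.46 Å in the starting form and 1.72 Å in the final form. In the starting form Co1-C4 is 2.08 Å, at the top of the barrier 2.10 Å, in the final form 2.21 Å. The angle Co1-H1-C4 measures 85° at the top of the barrier.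

A: And the atoms around it?

B: C4-C3 comes to 1.41 Å at the top of the barrier, against 1.40 Å in the starting form and 1.50 Å in the final form. Co1-C3 is 2.05 Å at the top of the barrier and 1.96 Å in the final form. In the starting form Co1-P5 is 2.25 Å, at the top of the barrier 2.17 Å, in the final form 2.20 Å. The alkene starts turned across the bond from Co1 to H1 and has not fully lined up at the transition state.

A: Any caveats to keep in mind?

B: All three points were computed as singlets. One arrangement of the ligands was computed, and no other reactive group of the molecule was tested. Zero-point energy is missing from the electronic energies, while a hydrogen moves in this step.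

A: How did the forecast fare on energy?

B: On the barrier the forecaster said 12.0 kcal/mol, which is 3.3 kcal/mol too high. The guess for the end minus the start, -2.0 kcal/mol, ended up 4.8 kcal/mol too low.

A: And on the saddle point geometry?

B: The guess of 1.68 Å for C4-H1 at the transition state proved 0.08 Å too long. On Co1-H1 at the saddle the forecaster named 1.53 Å, which is 0.03 Å too long. Which carbon ends on cobalt was set by the drawing and not found by the calculation.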